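`CC(C)(C)/[C:1]([C:9](=[OH+])[CH:4]=[CH2:5])=[CH:8]\F`

The bonds to make and change here are C5-C8, C5-C4 and C1-C8, and C4-C9 stands beside them, all in this reaction: `CC(C)(C)/[C:1]([C:9](=[OH+])[CH:4]=[CH2:5])=[CH:8]\F>>CC(C)(C)[C:1]1=[C:9](O)[CH+:4][CH2:5][C@H:8]1F`. The step drawn here, read from left to right, is a Nazarov cyclisation.

C5-C8 is the one new bond. In the reactant, C5 and C8 stand at the two ends of an open chain of five carbons: C5, C4, C9, C1, C8. The reactant is a protonated ketone with a single positive charge. C9 is the carbonyl carbon, and its oxygen carries that charge and one hydrogen. C9 has two carbon neighbours, and each of them begins a double bond. On one side stands C4, which bears one hydrogen and is double-bonded to C5, a methylene end with two hydrogens and no other group. On the other side stands C1, which bears the tert-butyl group and is double-bonded to C8, and C8 bears one hydrogen and the fluorine.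

As C5-C8 forms, C5-C4 drops to a single bond and C1-C8 drops to a single bond. C4-C9 is drawn as a single bond on both sides of the arrow. No bond breaks, and reactant and product are isomers.

The product holds a new five-membered ring of C1, C9, C4, C5 and C8. The ring's one double bond joins C9, now bearing a neutral hydroxyl group, to C1, which bears the tert-butyl group. The positive charge is drawn on C4, C5 is a ring methylene, and C8 is a stereocentre bearing the fluorine and one hydrogen.

Geometries from B3LYP-D3(BJ)/def2-SVP; on them electronic energies in the gas phase, barriers from the reactant at its lowest located minimum. The barrier of this step: 16.8 kcal/mol at B3LYP/def2-SVP; 15.9 kcal/mol at B3LYP-D3(BJ)/def2-SVP; the move, -0.9 kcal/mol. In its class, 130 steps computed alike, the same change comes to -1.5 kcal/mol in the median and to between -2.3 kcal/mol and -0.6 kcal/mol in eight of ten: this step lies inside that span. A next step of this class computed alike: its barrier at B3LYP/def2-SVP plus the class's median, give or take 0.9 kcal/mol, is what to expect at B3LYP-D3(BJ)/def2-SVP: it held in eight of ten or more of these steps. For this step too the sum came within the allowance: 15.3 kcal/mol, 0.6 kcal/mol from its barrier at B3LYP-D3(BJ)/def2-SVP; with nothing added the two barriers lie 0.9 kcal/mol apart; this step is one of the 130 steps counted.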